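`Fc1c(F)c(F)c([C@@H:4]([CH2:1][CH:6]=[CH2:3])[CH:7]=[CH2:2])c(F)c1F>>Fc1c(F)c(F)c(/[CH:4]=[CH:7]/[CH2:2][CH2:3][CH:6]=[CH2:1])c(F)c1F`

`c1ccc(O[C@H:4]([CH2:1][CH:6]=[CH2:3])[CH:7]=[CH2:2])cc1>>c1ccc(O/[CH:4]=[CH:7]/[CH2:2][CH2:3][CH:6]=[CH2:1])cc1`

Read from left to right, both reactions drawn here are of one class: each is a Cope rearrangement.

One group is exchanged between the two structures, and it stands on C4: the pentafluorophenyl member has a pentafluorophenyl ring bonded to C4 through a ring carbon, and the phenoxy member has a phenoxy group bonded to C4 through its oxygen. The rest of the two reactants is the same. C4 is a stereocentre in each reactant, and its other three partners are a hydrogen, the methylene carbon C1 and the vinyl carbon C7. Each reactant is a diene: the double bonds C3-C6 and C7-C2 are joined through the single bond C1-C4, in a chain of six carbons that runs C3, C6, C1, C4, C7, C2. In both members, C3-C2 forms between the two terminal methylene carbons and C1-C4 breaks. C3-C6 drops to a single bond, as does C7-C2; C6-C1 rises to a double bond, as does C4-C7. The varied group sits on C4, an atom that loses a bond, and it stays attached to that atom; no bond within the group is drawn as forming or breaking. Each product is an open-chain diene with the group on C4, at one end of the trans double bond C4-C7. C2 and C3 are now adjacent methylene carbons, and C6-C1 closes the chain as a terminal vinyl group.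

A gap is called only where it is larger than 1.0 kcal/mol; the barriers are given in electronic energy, in the gas phase; both levels use one set of geometries, optimised at B3LYP-D3(BJ)/def2-SVP; the two barriers have the same kind of zero: the reactant at its lowest located minimum.

The barriers at M06-2X/def2-TZVP are 33.7 kcal/mol for the pentafluorophenyl member and 36.5 kcal/mol for the phenoxy member: the two lie 2.8 kcal/mol apart, and the pentafluorophenyl member has the lower barrier.

For the pentafluorophenyl member the barrier at ωB97M-V/def2-TZVP is 36.7 kcal/mol, for the phenoxy member it is 39.0 kcal/mol; the gap is 2.3 kcal/mol, and the lower barrier is the pentafluorophenyl member's.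

The barriers move by +3.0 kcal/mol for the pentafluorophenyl member and by +2.5 kcal/mol for the phenoxy member between M06-2X/def2-TZVP and ωB97M-V/def2-TZVP; the gap between the two, counted as the phenoxy member's barrier less the pentafluorophenyl member's, changes from +2.8 kcal/mol to +2.3 kcal/mol, by 0.5 kcal/mol.

Over 279 counted pairs, made of 226 reactions of this class, the median size of a barrier's move is 2.4 kcal/mol, that of a gap's move 0.3 kcal/mol; 0.5 kcal/mol or less is the move of eight gaps in ten; taken over the 167 pairs whose gap is called at M06-2X/def2-TZVP: the same order at ωB97M-V/def2-TZVP in 152, the other order in none, too close to call in 15; this pair is among those counted.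

For a further pair of this class, the gap at M06-2X/def2-TZVP carries over to ωB97M-V/def2-TZVP as it is, within 0.5 kcal/mol in eight cases of ten; a single barrier is another matter: its median move, 2.4 kcal/mol, is at least twice the gap's, 0.3 kcal/mol; these numbers are on the change of level alone, not on how true either level is.

Here the gap moves by 0.5 kcal/mol, which is within the allowance of 0.5 kcal/mol; and the order stands: the lower barrier is the pentafluorophenyl member's at M06-2X/def2-TZVP and at ωB97M-V/def2-TZVP.

How often such an estimate holds was counted on some computed cases of the class; for further cases it may hold less often.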